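The reaction `CC[S:8]C.Clc1ccc([C:1](=[O:2])[O:6][OH:5])cc1>>CC[S@:8](C)=[O:5].Clc1ccc([C:1]([OH:2])=[O:6])cc1` has two bonds to make, S8-O5 and H5-O2, and two to break, O5-H5 and O5-O6. The step drawn here, read from left to right, is an oxidation of a sulfide or thiophene at sulfur by a peracid. The sulfide is ethyl methyl sulfide, in which the divalent sulfur S8 bears an ethyl group and a methyl group. It holds no oxygen atom: all three oxygen atoms of the reaction belong to the peracid. That molecule is para-chloroperoxybenzoic acid. Its six-membered benzene ring carries a chlorine atom and, opposite the chlorine, the carbon C1. C1 bears the doubly bonded oxygen O2 and the singly bonded oxygen O6. O6 is joined to O5, and O5 carries H5, the sole hydrogen on an oxygen atom in either reactant. O5-O6 is the one oxygen-oxygen bond of the reaction. O5, the end oxygen of this chain, is the atom that S8 takes up: S8-O5 forms, while O5-O6 breaks and O5-H5 breaks. H5 ends up on the former carbonyl oxygen as H5-O2 forms. Two further bonds change order in the same step: O6-C1 rises to a double bond and C1-O2 drops to a single bond. New on the one side is ethyl methyl sulfoxide, `CC[S@:8](C)=[O:5]`, drawn as one of its two mirror-image forms, in which S8 bears O5 beside its ethyl and methyl groups and O5 is bonded to S8 alone. New on the other side is para-chlorobenzoic acid, `[O:6]=[C:1]([OH:2])c1ccc(Cl)cc1`, whose carboxyl group has O2 bearing the former H5 and O6 as its doubly bonded oxygen. The benzene ring, the chlorine atom and the ethyl and methyl groups stand as drawn on both sides of the reaction. Both barriers count from the separated molecules, at B3LYP-D3(BJ)/def2-SVP, with geometries and harmonic frequencies of that level, as ideal gases at 298.15 K and 1 atm each; in this class two molecules meet at the saddle point. The Gibbs free energy of activation is the electronic barrier plus the changes in zero-point energy and thermal enthalpy, plus the entropy term, which is minus the temperature times the change in entropy. A correction of +10.8 kcal/mol leads from 2.5 kcal/mol in electronic energy to 13.3 kcal/mol in free energy. Two molecules become one unit at the saddle point, so free motion turns into vibration: the entropy term alone comes to +10.8 kcal/mol. In the 69 reactions counted for this class the median correction is +10.5 kcal/mol, four in five from +9.8 kcal/mol to +11.9 kcal/mol; here it lies inside that range. Among these reactions a correction of +10.5 kcal/mol brought the electronic barrier to the one in free energy, within a margin of 1.4 kcal/mol, in at least four cases in five. This reaction's own sum, 13.0 kcal/mol, misses the computed 13.3 kcal/mol by 0.3 kcal/mol: inside the margin.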